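`C[C@:2]12C[C@@H]([N+](=O)[O-])[C@H:7]([N:9]=[N:5]1)[N:3]=[N:6]2>>C[C:2]1=[N:5][N:9]=[CH:7][C@H]([N+](=O)[O-])C1.[N:3]#[N:6]`

`C[C@@:2]12CC[C@@H:7]([N:9]=[N:5]1)[N:3]=[N:6]2>>C[C:2]1=[N:5][N:9]=[CH:7]CC1.[N:3]#[N:6]`

Read from left to right, both reactions drawn here are of one class: each is a retro-Diels-Alder loss of dinitrogen from the bridged adduct of an azine and an alkene or allene.

The same cage and the same labels run through the nitro member and the hydrogen member. Each starts as a bicycle with C2 and C7 as bridgeheads, joined by three bridges of two atoms each: N5 and N9, N6 and N3, and a pair of ring carbons. Both nitrogen bridges hold a nitrogen-nitrogen double bond. C2 carries a methyl group, and C7 carries a hydrogen. Two bonds break, C2-N6 and N3-C7, and no bond forms between atoms that were apart. N3 and N6 leave as one unit, and N6-N3 becomes a triple bond. In the remaining ring, C2-N5 and C7-N9 each rise to a double bond, while N9-N5 drops to a single bond. The carbon bridge consists of a methylene attached to C2 and a ring carbon attached to C7. That ring carbon holds the one change: a nitro group in the nitro member, a hydrogen in the hydrogen member. The group therefore sits next to C7, an atom that loses a bond, and its own carbon keeps all its bonds. The products are dinitrogen and a six-membered ring made of C2, N5, N9, C7 and the two bridge carbons.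

The two barriers have the same kind of zero: the reactant at its lowest located minimum; the numbers compared are electronic energies at B3LYP-D3(BJ)/def2-SVP; one set of geometries, from the gas phase, serves both media; no lower barrier is named where the two lie within 1.0 kcal/mol.

The nitro member comes to a barrier of 8.3 kcal/mol in the gas phase, the hydrogen member to one of 9.8 kcal/mol; the gap is 1.5 kcal/mol, and the lower barrier is the nitro member's.

In a conductor-like polarizable continuum model of acetonitrile, the nitro member has a barrier of 8.4 kcal/mol and the hydrogen member one of 9.8 kcal/mol; the nitro member's is the lower by 1.4 kcal/mol.

Between the gas phase and the conductor-like model of acetonitrile the two barriers move by +0.1 kcal/mol (the nitro member) and 0.0 kcal/mol (the hydrogen member); the gap between the two, counted as the hydrogen member's barrier less the nitro member's, changes from +1.5 kcal/mol to +1.4 kcal/mol, by 0.1 kcal/mol.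

Over 416 counted pairs, made of 385 reactions of this class, by size, the median move is 1.7 kcal/mol for a barrier and 0.1 kcal/mol for a gap, and eight gaps of ten move by 0.3 kcal/mol or less; of the 71 pairs whose gap is called in the gas phase, the order in the conductor-like model of acetonitrile is the same in 44, the reverse in none and too close to call in 27; this pair is one of those counted.

Where a further pair of the class comes in, the gap in the conductor-like model of acetonitrile is estimated as the gap in the gas phase, plus or minus 0.3 kcal/mol in eight cases of ten; against a gap's 0.1 kcal/mol, a barrier's own median move is 1.7 kcal/mol: twice as much or more; the 0.3 kcal/mol comes from the spread of the gaps' moves and says nothing of the error of the continuum model.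

Here the gap moves by 0.1 kcal/mol, which is within the allowance of 0.3 kcal/mol; the order of the two holds, with the nitro member the lower in the gas phase as in the conductor-like model of acetonitrile.

How often such an estimate holds was counted on some computed cases of the class; for further cases it may hold less often.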